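Exam question: how high is the barrier of the step `C[Si](C)(C)[C:4]([CH:6]=[CH2:9])=[CH2:2].C[C:1]#[C:8]C#N>>C[Si](C)(C)[C:4]1=[CH:6][CH2:9][C:1](C)=[C:8](C#N)[CH2:2]1`, and on what does the number depend?

The trimethylsilyl group sits on C4, the inner diene carbon next to the terminus C2, while C6 carries a hydrogen and stands next to the terminus C9. On the alkyne, C8 bears the cyano group and C1 bears the methyl group. As drawn, from left to right, this step is a Diels-Alder reaction with an alkyne as the dienophile. Two bonds form, C9-C1 and C2-C8, and the product holds a six-membered ring. C6-C4 rises to a double bond, while C9-C6 and C4-C2 each drop to a single bond and C1-C8 drops from a triple to a double bond.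

The forecaster reasoned that the silyl group would raise the diene's frontier orbital slightly and that the cyano group would lower the alkyne's empty orbital. It reasoned that pairing C2 with C8 should bring some donor-acceptor polarisation. The forecaster thought an alkyne should be a poorer dienophile than an alkene because its reacting pi bond would be stiffer. It thought the methyl group on C1 would slightly reduce the acceptor strength. For the reaction energy, the forecaster reasoned that trading two pi bonds for two sigma bonds should make the step strongly exothermic. It expected the silyl and cyano groups to stay conjugated on ring alkene carbons.

To place a number, a convention comes first: here the level is ωB97M-V/def2-TZVP//B3LYP-D3(BJ)/def2-SVP in the gas phase, energies are told in electronic energy and a barrier is measured from the separated molecules, save where something else is named. The calculation gives a barrier of 20.6 kcal/mol above the separated molecules, in electronic energy at ωB97M-V/def2-TZVP//B3LYP-D3(BJ)/def2-SVP in the gas phase. The blind forecast of 22.0 kcal/mol for the barrier in electronic energy above the separated molecules at ωB97M-V/def2-TZVP//B3LYP-D3(BJ)/def2-SVP in the gas phase came out 1.4 kcal/mol too high, which counts as a hit.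

Now the kind of energy. Zero-point energy is the vibrational energy that a molecule keeps even at absolute zero. With it included, the saddle point shows a barrier of 21.8 kcal/mol above the separated molecules, in electronic energy with zero-point energy at ωB97M-V/def2-TZVP//B3LYP-D3(BJ)/def2-SVP in the gas phase. Enthalpy gives a barrier of 21.2 kcal/mol above the separated molecules, in enthalpy at ωB97M-V/def2-TZVP//B3LYP-D3(BJ)/def2-SVP in the gas phase. Next in the series comes a barrier of 33.0 kcal/mol above the separated molecules, in free energy (harmonic, 1 atm) at ωB97M-V/def2-TZVP//B3LYP-D3(BJ)/def2-SVP in the gas phase. The treatment of low modes brings a barrier of 34.3 kcal/mol above the separated molecules, in free energy (low modes after Grimme, 1 atm) at ωB97M-V/def2-TZVP//B3LYP-D3(BJ)/def2-SVP in the gas phase. The other standard state has a barrier of 31.1 kcal/mol above the separated molecules, in free energy (harmonic, 1 M) at ωB97M-V/def2-TZVP//B3LYP-D3(BJ)/def2-SVP in the gas phase. With the low modes treated as before, it has a barrier of 32.4 kcal/mol above the separated molecules, in free energy (low modes after Grimme, 1 M) at ωB97M-V/def2-TZVP//B3LYP-D3(BJ)/def2-SVP in the gas phase.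

The starting point of the count is the last choice. The two partners also form a complex at the reactant end of the path, and from that minimum the computed value is a barrier of 24.2 kcal/mol above the complex of the two partners, in electronic energy at ωB97M-V/def2-TZVP//B3LYP-D3(BJ)/def2-SVP in the gas phase. The same minimum as zero yields a barrier of 26.9 kcal/mol above the complex of the two partners, in free energy (low modes after Grimme, 1 atm) at ωB97M-V/def2-TZVP//B3LYP-D3(BJ)/def2-SVP in the gas phase. Counted from the complex of the two partners the barrier in electronic energy at B3LYP-D3(BJ)/def2-SVP in the gas phase is 4.8 kcal/mol higher than counted from the separated molecules. Keep basis-set superposition in mind: with a double-zeta basis, partners that sit close use each other's basis functions, so the complex and the saddle point both come out a few kcal/mol too low relative to the separated molecules.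

Where does the step lead? The step has a -62.8 kcal/mol reaction energy between the minima at the two ends of the path, in electronic energy at ωB97M-V/def2-TZVP//B3LYP-D3(BJ)/def2-SVP in the gas phase. It also has a -60.4 kcal/mol reaction energy between the minima at the two ends of the path, in electronic energy at B3LYP-D3(BJ)/def2-SVP in the gas phase. The two sides show a -66.4 kcal/mol reaction energy between the separate, relaxed molecules of the two sides, in electronic energy at ωB97M-V/def2-TZVP//B3LYP-D3(BJ)/def2-SVP in the gas phase. The blind forecast of -45.0 kcal/mol for the reaction energy in electronic energy between the separate, relaxed molecules of the two sides at ωB97M-V/def2-TZVP//B3LYP-D3(BJ)/def2-SVP in the gas phase came out 21.4 kcal/mol too high.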